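`C[C:3](O)=[O:6].[H]/[N:4]=[C:1](/C)N`

On the carbonyl carbon C3 of acetic acid sit a methyl group and a hydroxyl group, and its double bond runs to the oxygen O6. On the central carbon C1 of acetamidine sit a methyl group and an amino group, and its double bond runs to the imine nitrogen N4, which bears one hydrogen. The reaction as drawn is `C[C:3](O)=[O:6].[H]/[N:4]=[C:1](/C)N>>C[C@@:3]1(O)[O:6][C@:1](C)(N)[NH:4]1`. In this step a carbon-nitrogen bond forms, a carbon-oxygen bond forms, a carbon-nitrogen double bond becomes a single bond and a carbon-oxygen double bond becomes a single bond; the steps of its class, steps that start from two molecules, taken from a public data set and computed anew, all share this pattern of bonds between the same elements. Membership goes by the changing bonds and by which of them share an atom, not by what else the molecules bear; the largest member has 9 non-hydrogen atoms.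

Which atoms of the two molecules become bonded? C3-N4 forms between the carbonyl carbon of the acid and the imine nitrogen of acetamidine. O6-C1 forms between the carbonyl oxygen of the acid and the central carbon of acetamidine.

What becomes of the two double bonds? In the same step C3-O6 drops to a single bond, and C1-N4 drops to a single bond.

Which atoms take part in the saddle point's ring? The reacting atoms C3, N4, C1 and O6 form a ring of four atoms there.

What is new in the product? The two new bonds close a ring through C3, O6, C1 and N4. C3 now bears a methyl group, a hydroxyl group, O6 and N4. C1 now bears a methyl group, an amino group, O6 and N4. N4 bears its hydrogen between the two carbons, and O6 links those same two carbons.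

Both barriers count from the separated molecules, at B3LYP-D3(BJ)/def2-SVP, with geometries and harmonic frequencies of that level, as ideal gases at 298.15 K and 1 atm each; in this class two molecules meet at the saddle point. To the electronic barrier are added the changes in zero-point energy and thermal enthalpy and the entropy term, which is minus the temperature times the change in entropy. In electronic energy the barrier is 37.7 kcal/mol, in free energy 52.1 kcal/mol: this step's correction comes to +14.4 kcal/mol. Taken alone the entropy term amounts to +14.2 kcal/mol; joining two freely moving molecules into one unit at the saddle point trades translation and rotation for vibration. The class is counted over 46 steps: their median correction is +14.1 kcal/mol, and four in five of them fall between +12.8 kcal/mol and +15.1 kcal/mol; the step told here lies inside that range. Adding 14.1 kcal/mol to the electronic barrier of each of these steps gave the one in free energy to within 1.3 kcal/mol in at least four cases in five: the margin to keep. Checked on this step itself: 51.8 kcal/mol from the rule, 52.1 kcal/mol from the calculation, a distance of 0.3 kcal/mol, inside the margin.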